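`C/[CH:7]=[N:3]/[C:4](N)=[C:8](\C)O`

The bonds to be made and rewritten between C8, C7, C4 and N3 are read from `C/[CH:7]=[N:3]/[C:4](N)=[C:8](\C)O>>C[CH:7]1[N:3]=[C:4](N)[C:8]1(C)O`. This step is classed by the bonds that change in it: a carbon-carbon bond forms, a carbon-nitrogen single bond becomes a double bond, a carbon-carbon double bond becomes a single bond and a carbon-nitrogen double bond becomes a single bond; the other members are steps that start from one molecule, taken from a public data set and computed anew, that share this pattern. Membership goes by the changing bonds and by which of them share an atom, not by what else the molecule bears; the largest member has 10 non-hydrogen atoms. The reactant is an open chain without a ring. Its backbone runs from C7 through N3 and C4 to C8, with a double bond at C7-N3, a single bond at C4-N3 and a double bond at C4-C8, so the two double bonds are joined through N3 and C4. C7 carries one hydrogen atom and a methyl group. N3 carries no substituent and is bonded only to C7 and C4. C4 carries an amino group. C8 carries a methyl group and a hydroxyl group, which makes that end of the chain an enol. The two ends of the chain become bonded: C8-C7 forms. C4-C8 drops to a single bond, C7-N3 drops to a single bond, and C4-N3 rises to a double bond. The product is a four-membered ring of C7, N3, C4 and C8, and its one ring double bond lies at C4-N3. C7 and C8 are now saturated ring carbons, each with four different substituents, and the drawing of the product assigns a configuration to neither. With its amino group and its double bond to N3, C4 is now the central carbon of a cyclic amidine. Both barriers are electronic energies in the gas phase, counted from the minimum at the reactant end of the path, on geometries from B3LYP-D3(BJ)/def2-SVP. The barrier of this step: 31.7 kcal/mol at M06-2X/def2-TZVP; 30.1 kcal/mol at ωB97M-V/def2-TZVP; the move, -1.6 kcal/mol. That move has a median of -2.1 kcal/mol in its class (289 steps computed alike) and runs from -2.8 kcal/mol to -1.5 kcal/mol in eight of ten: this step lies inside that span. For a next step of this class computed alike, add the class's median to its barrier at M06-2X/def2-TZVP and allow 0.7 kcal/mol either way for the barrier at ωB97M-V/def2-TZVP: eight of ten or more of the counted steps lay inside. For this step the sum of 31.7 kcal/mol and the median is 29.6 kcal/mol; the barrier at ωB97M-V/def2-TZVP is 30.1 kcal/mol, 0.5 kcal/mol away, within the allowance; without the median the distance is 1.6 kcal/mol. The 289 steps counted include this step.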